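Read as drawn, the step `COC(=O)[C:8]1=[CH:5][C@@H:9]2[C@H](C(F)(F)F)C[C@H:2]1[O:6][C:4]2=O>>COC(=O)[C:8]1=[CH:2]C[C@@H](C(F)(F)F)[CH:9]=[CH:5]1.O=[C:4]=[O:6]` places an ester group and a lactone bridge on or beside its reacting atoms. The bridgehead carbon C2 carries the ring oxygen O6, and the bridgehead carbon C9 carries the lactone carbonyl carbon C4. The ester group sits on C8, which is bonded to C2 and doubly bonded to C5. C5 in turn is joined to C9. The trifluoromethyl group stands on the saturated ring carbon next to C9, and a methylene group links that carbon to C2.

As drawn, from left to right, this step is a retro-Diels-Alder loss of carbon dioxide from the bicyclic adduct of a 2-pyrone and an alkene.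

C9-C4 and C2-O6 break. C9-C5 and C8-C2 each rise to a double bond, while C5-C8 drops to a single bond. O6-C4 rises to a double bond in the departing carbon dioxide.

The forecaster reasoned that the expelled carbon dioxide and the opening of the lactone bridge would drive the reaction. It expected the ester group conjugated with C8-C2 to add a further push. The forecaster concluded that the reaction should be clearly exothermic in electronic energy. For the barrier, the forecaster pictured both bonds breaking in one concerted step. It thought that C2-O6 would stretch further than C9-C4. It expected the ester group to stabilise developing charge at the adjacent carbons. The trifluoromethyl group should have only a slight inductive effect on the transition state.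

Energies are given in electronic energy at ωB97M-V/def2-TZVP//B3LYP-D3(BJ)/def2-SVP in the gas phase, unless something else is named, and a barrier is counted from the reactant at its lowest located minimum. In the calculation, the step has a barrier in electronic energy above the reactant at its lowest located minimum at ωB97M-V/def2-TZVP//B3LYP-D3(BJ)/def2-SVP in the gas phase that comes to 37.9 kcal/mol. Concerning the height of the saddle point, the blind forecast of 33.0 kcal/mol for the barrier in electronic energy above the reactant at its lowest located minimum at ωB97M-V/def2-TZVP//B3LYP-D3(BJ)/def2-SVP in the gas phase lies 4.9 kcal/mol under the calculated value.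

The same saddle point can be quoted in other ways. With the saddle point and the minima on both sides kept as optimised at B3LYP-D3(BJ)/def2-SVP, the barrier in electronic energy above the reactant at its lowest located minimum in the gas phase comes to 31.7 kcal/mol at B3LYP-D3(BJ)/def2-SVP, 40.2 kcal/mol at M06-2X/6-31G(d), 38.4 kcal/mol at M06-2X/def2-TZVP, 35.2 kcal/mol at PBE0-D3(BJ)/def2-TZVP and 37.9 kcal/mol at ωB97M-V/def2-TZVP. Three shifts can be read from the geometry's own starting point. In electronic energy in the gas phase, the change from B3LYP-D3(BJ)/def2-SVP to M06-2X/6-31G(d)//B3LYP-D3(BJ)/def2-SVP raises the barrier, counted from the reactant at its lowest located minimum, by 8.5 kcal/mol. Next, in electronic energy in the gas phase, the change from B3LYP-D3(BJ)/def2-SVP to M06-2X/def2-TZVP//B3LYP-D3(BJ)/def2-SVP raises the barrier, counted from the reactant at its lowest located minimum, by 6.7 kcal/mol. Finally, in electronic energy in the gas phase, the change from B3LYP-D3(BJ)/def2-SVP to PBE0-D3(BJ)/def2-TZVP//B3LYP-D3(BJ)/def2-SVP raises the barrier, counted from the reactant at its lowest located minimum, by 3.5 kcal/mol.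

The step leads on to carbon dioxide and the ring with its two double bonds. The path has a -6.2 kcal/mol reaction energy in electronic energy between the minima at the two ends of the path at ωB97M-V/def2-TZVP//B3LYP-D3(BJ)/def2-SVP in the gas phase. It also has a -9.0 kcal/mol reaction energy in electronic energy between the minima at the two ends of the path at B3LYP-D3(BJ)/def2-SVP in the gas phase. The reaction shows a -2.6 kcal/mol reaction energy in electronic energy between the separate, relaxed molecules of the two sides at ωB97M-V/def2-TZVP//B3LYP-D3(BJ)/def2-SVP in the gas phase. On the energy of the overall change, the blind forecast of -15.0 kcal/mol for the reaction energy in electronic energy between the separate, relaxed molecules of the two sides at ωB97M-V/def2-TZVP//B3LYP-D3(BJ)/def2-SVP in the gas phase lies 12.4 kcal/mol under the calculated value.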